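The forecaster could see the drawn structures, the bonds that change, and the method that was to be applied. It could see no energy, no length and no bond order from the calculation. The starting molecule is `C[CH2:6][CH:9](O)[CH:2](N)[CH:8]=O`, a chain in which the ethyl carbon C6 is joined to the carbinol carbon C9, C9 to the amine-bearing carbon C2, and C2 to the aldehyde carbon C8. The products are `N/[CH:2]=[CH:9]/O` and `C[CH2:6][CH:8]=O`.

What has to happen can be read off these drawings. C9-C6 breaks. C2-C8 breaks. C6-C8 forms, so the ethyl group ends up on the aldehyde carbon. C9-C2 rises to a double bond in the fragment that keeps the hydroxyl and amino groups. The reacting atoms C6, C9, C2 and C8 form a ring of four atoms at the transition state.

How high should the barrier be? The forecaster reasoned that a saturated alkyl carbon migrating across a four-centre ring would be electronically unfavourable. It thought that the migrating carbon would have no low-lying orbital to carry it across. The forecaster expected some help from the hydroxyl and amino groups, which it thought could feed electron density into the developing double bond. It also reasoned that the aldehyde carbon should be able to begin receiving C6. The forecaster judged that this help would not offset the cost of a primary alkyl carbon as a bridging group, and it expected a very high barrier.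

What should the saddle point look like? The forecaster pictured the ethyl carbon bridging symmetrically between the carbon it leaves and the carbon it joins. It therefore expected the forming bond and the breaking bond at C6 to be long and alike in length. The forecaster assumed that bond making and bond breaking would be roughly balanced and that the overall exchange of bonds would cost little energy, so it expected the transition state to be central.

Now the calculated geometry, beginning with the new bond. The optimised saddle point has C6-C8 measuring 1.93 Å at the transition state. On this distance, the forecast of 2.15 Å for C6-C8 is 0.22 Å longer than the calculated value.

Next comes the bond by which the ethyl carbon leaves. In the starting minimum the calculation has C9-C6 measuring 1.53 Å at the reactant end of the path. The saddle point shows C9-C6 measuring 2.32 Å at the transition state. The forecast of 2.15 Å for C9-C6 is 0.17 Å shorter than the calculated value.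

The other breaking bond can be set beside it: C9-C6 at the transition state, 2.32 Å, is longer than C2-C8, 1.63 Å.

How far has each bond come? A word on definitions is needed here: bond orders are Wiberg bond orders in the IAO basis and charges are IAO charges, at B3LYP-D3(BJ)/def2-SVP. In these terms C6-C8 has covered 55% of the way to its product bond order at the transition state, and C9-C6 has covered 76% of the way to its product bond order. For the bond to the aldehyde carbon, C2-C8 has covered 22% of the way to its product bond order. As for the sequence, along the path C9-C6 changes before C2-C8, and along the path C2-C8 lags behind C6-C8. Over the whole set, the three forming and breaking bonds have made 51% of their change in bond order on average at the transition state. Concerning the place of the saddle point on the path, the blind forecast that the transition state would be central holds: the saddle point is central.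

What remains is the height of the climb. For what follows, energies are given in electronic energy at ωB97M-V/def2-TZVP//B3LYP-D3(BJ)/def2-SVP in the gas phase, unless something else is named, and a barrier is counted from the minimum at the reactant end of the path. The products lie at a reaction energy of 18.7 kcal/mol in electronic energy between the minima at the two ends of the path at ωB97M-V/def2-TZVP//B3LYP-D3(BJ)/def2-SVP in the gas phase. At this level, the overall exchange of bonds costs more energy than the forecaster assumed. The calculation finds an 80.9 kcal/mol barrier in electronic energy above the minimum at the reactant end of the path at ωB97M-V/def2-TZVP//B3LYP-D3(BJ)/def2-SVP in the gas phase. Against that number, the blind forecast of 68.0 kcal/mol for the barrier in electronic energy above the minimum at the reactant end of the path at ωB97M-V/def2-TZVP//B3LYP-D3(BJ)/def2-SVP in the gas phase lies 12.9 kcal/mol under the calculated value.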